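Which bonds change in the step `C[Si](C)(C)O[C:6]1=[C:1](C#N)[C@@H:7]2O[C@H:8]1[CH:5]=[CH:2]2>>C[Si](C)(C)O[C:6]#[C:1]C#N.o1[cH:7][cH:2][cH:5][cH:8]1`, and how high is its barrier? The step drawn here, read from left to right, is a retro-Diels-Alder loss of an alkyne from a 7-oxanorbornadiene to a furan.

The cyano group sits on C1 and the trimethylsilyloxy group, bound through its oxygen, sits on C6; these two carbons share one of the two double bonds of the reactant. Next to them stand the bridgehead carbons C7 and C8, each bearing one hydrogen and each bonded to the bridging oxygen. C7 is bonded to C1, and C8 is bonded to C6. The other double bond joins C2 and C5, each bearing one hydrogen; C2 is bonded to C7, and C5 is bonded to C8.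

The reactant is one molecule with a six-membered carbon ring spanned by a single oxygen bridge. That bridge divides the bicycle into two five-membered rings, and each of these holds the oxygen.

Two bonds break in this step, C7-C1 and C8-C6, and these are the only links between the substituted two-carbon unit and the bridgeheads. No bond forms between atoms that were apart in the reactant. Within the departing unit, C6-C1 rises to a triple bond, which gives an alkyne with the cyano group on C1 and the trimethylsilyloxy group on C6. In the remaining ring, C7-C2 and C5-C8 each rise to a double bond, and C2-C5 drops to a single bond. The new five-membered ring is furan, with C7 and C8 as the carbons bonded to its oxygen.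

Electronic energies in the gas phase, barriers from the reactant at its lowest located minimum; both levels on geometries from B3LYP-D3(BJ)/def2-SVP. +0.9 kcal/mol: by so much this step's barrier moves from B3LYP/def2-SVP, 36.1 kcal/mol, to B3LYP-D3(BJ)/def2-SVP, 37.0 kcal/mol. Of its class 193 steps are computed alike: for them that move has a median of 0.0 kcal/mol, and eight of ten lie between -0.5 kcal/mol and +0.7 kcal/mol: this step lies over the upper end of that span. The class's median move, 0.0 kcal/mol, is small: what counts on a next step of this class computed alike is the allowance: the barrier at B3LYP/def2-SVP with the median added came within 0.7 kcal/mol of the barrier at B3LYP-D3(BJ)/def2-SVP in eight of ten or more of these steps. For this step the sum is 36.1 kcal/mol and the barrier at B3LYP-D3(BJ)/def2-SVP 37.0 kcal/mol: 0.9 kcal/mol apart, outside the allowance; with nothing added the two barriers lie 0.9 kcal/mol apart; this step is one of the 193 steps counted. On the same geometries the more reliable ωB97M-V/def2-TZVP gives this step a barrier of 45.0 kcal/mol.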